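Notes to self, one step to keep straight: `C=CC[N:5]=[N+:3]=[N-:8].Fc1cccc([C:4]#[CH:1])c1>>C=CC[n:5]1[n:3][n:8][c:4](-c2cccc(F)c2)[cH:1]1`.

The forecaster reasoned that two molecules uniting into one should pay an entropy cost on top of an electronic barrier. It expected a free-energy barrier that carried both of those costs.

As drawn, from left to right, this step is a 1,3-dipolar cycloaddition of an azide to an alkyne.

Partner A is `C=CC[N:5]=[N+:3]=[N-:8]`, which bears N3, N5 and N8, and partner B is `[CH:1]#[C:4]c1cccc(F)c1`, which bears C1 and C4.

Reading the drawing: N5 carries the allyl group, C4 carries the fluorophenyl ring, and C1 carries the hydrogen. Two bonds must form, N5-C1 and N8-C4. The three nitrogens and the two carbons then make up one five-membered ring.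

The forecaster reasoned that the aryl group could delocalize charge developing at C4. It expected N8-C4 to be the shorter of the two forming bonds at the saddle point, with N5-C1 the longer one. The forecaster reasoned that a strongly exergonic closure should have an early transition state. It thought both forming bonds would still be long there.

Now the calculation, beginning with the shape of the path. The path runs in one stage.

Next, the two distances at the saddle point, one bond at a time. The optimised structure has N5-C1 at 2.14 Å at the transition state. The forecast of 2.28 Å for N5-C1 turned out 0.14 Å too long, which counts as a hit.

The other new contact stands at the opposite end of the azide chain, and the same structure has N8-C4 at 2.27 Å. The forecast of 2.22 Å for N8-C4 turned out 0.05 Å too short, which counts as a hit. The guess that N8-C4 would be the shorter forming bond did not hold, though: N5-C1 is the shorter one.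

For scale, I want the finished ring beside those values: there the calculation has N5-C1 at 1.36 Å at the product end of the path and N8-C4 at 1.37 Å.

How far have the bonds come in electronic terms? For the vocabulary of these notes, the charges are IAO charges and the bond orders are of Wiberg's kind, in the IAO basis, at B3LYP-D3(BJ)/def2-SVP. The saddle point carries an N5-C1 bond order of 0.29 at the transition state and an N8-C4 bond order of 0.26. Within the old framework of the two partners, the same structure has an N5-N3 bond order of 1.46, an N3-N8 bond order of 2.14 and a C1-C4 bond order of 2.49.

Progress is the handier way to read this. On average the two forming bonds stand at 21% of their change in bond order. N5-C1 and N8-C4 are about equally far along at the transition state, with a synchronicity of 0.93 at the transition state. The blind forecast that the transition state would be early holds: the transition state is early.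

How much charge has crossed between the two molecules at that point? In the calculation, partner A has given up 0.03 e of charge at the transition state. On the receiving side, partner B has taken up 0.03 e of charge at the transition state.

The frontier orbitals are worth one line in these notes: the gap from the HOMO of partner A to the LUMO of partner B at B3LYP-D3(BJ)/def2-SVP, 5.8 eV, and the gap from the HOMO of partner B to the LUMO of partner A at B3LYP-D3(BJ)/def2-SVP, 6.0 eV, are about the same.

Energies come next, and the convention needs fixing before any of them: here the level is ωB97M-V/def2-TZVP//B3LYP-D3(BJ)/def2-SVP in the gas phase, energies are told in free energy (harmonic, 1 M) and a barrier is measured from the separated molecules, save where something else is named. For the whole step, the calculation gives a reaction energy that comes to -59.9 kcal/mol in free energy (harmonic, 1 M) between the separate, relaxed molecules of the two sides at ωB97M-V/def2-TZVP//B3LYP-D3(BJ)/def2-SVP in the gas phase.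

What does reaching the saddle point cost each molecule? The electronic distortion energy of partner A at B3LYP-D3(BJ)/def2-SVP in the gas phase, 17.3 kcal/mol, is larger than that of partner B, 9.3 kcal/mol. Splitting the climb into distortion and interaction, the 17.3 kcal/mol of electronic energy to distort partner A, the 9.3 kcal/mol of electronic energy to distort partner B and the electronic interaction energy of -12.5 kcal/mol between them add up to the barrier of 14.1 kcal/mol in electronic energy above the separated molecules at B3LYP-D3(BJ)/def2-SVP in the gas phase.

The remaining item is the free-energy climb across the functionals. With the saddle point and the minima on both sides kept as optimised at B3LYP-D3(BJ)/def2-SVP, the barrier in free energy (harmonic, 1 M) above the separated molecules in the gas phase comes to 25.1 kcal/mol at B3LYP-D3(BJ)/def2-SVP, 28.4 kcal/mol at PBE0-D3(BJ)/def2-TZVP, 28.9 kcal/mol at ωB97X-D/def2-SVP, 33.4 kcal/mol at ωB97X-D/def2-TZVP and 31.0 kcal/mol at ωB97M-V/def2-TZVP. The blind forecast of 29.5 kcal/mol for the barrier in free energy (harmonic, 1 M) above the separated molecules at ωB97M-V/def2-TZVP//B3LYP-D3(BJ)/def2-SVP in the gas phase turned out 1.5 kcal/mol too low, which counts as a hit.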